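I start with the drawing: `C/[CH:9]=[CH:7]/[CH2:8][O:5]/[CH:6]=[CH:2]/c1cccc(C#N)c1>>C[C@H:9]([CH:7]=[CH2:8])[C@H:2](c1cccc(C#N)c1)[CH:6]=[O:5]`. C2 carries a benzene ring, and that ring has a cyano group in the meta position. C9 carries the methyl group. O5 stands between C6 and C8. C6 is double-bonded to C2, C7 is double-bonded to C9, and C8 is joined to C7. Now I commit to the bond changes. C2-C9 forms. O5-C8 breaks. C6-O5 rises to a double bond, and so does C8-C7. C2-C6 drops to a single bond, and so does C7-C9. As drawn, from left to right, this step is a Claisen-type [3,3]-sigmatropic rearrangement of an allyl vinyl or allyl aryl ether, sulfide or amine.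

The saddle point and the minima on both sides were optimised at B3LYP-D3(BJ)/def2-SVP. At that saddle point the reacting atoms form a ring of six atoms, a chair. How high is the barrier? What does each other level give on those same structures, and by how much does each shift the barrier?

I fix the convention: what follows is electronic energy at B3LYP-D3(BJ)/def2-SVP in the gas phase, with each barrier counted from the reactant at its lowest located minimum, wherever nothing else is named. The calculation gives a 24.8 kcal/mol barrier at B3LYP-D3(BJ)/def2-SVP in the gas phase, in electronic energy, above the reactant at its lowest located minimum. For the whole step it has a -9.1 kcal/mol reaction energy at B3LYP-D3(BJ)/def2-SVP in the gas phase, in electronic energy, between the reactant and the product, each at its lowest located minimum.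

Every other level is a single point on those structures. I take the same basis set, with the dispersion term absent. Here I get a 30.8 kcal/mol barrier at B3LYP/def2-SVP//B3LYP-D3(BJ)/def2-SVP in the gas phase, in electronic energy, above the reactant at its lowest located minimum. Beside it stands a -4.0 kcal/mol reaction energy at B3LYP/def2-SVP//B3LYP-D3(BJ)/def2-SVP in the gas phase, in electronic energy, between the reactant and the product, each at its lowest located minimum. At B3LYP-D3(BJ)/def2-SVP, in electronic energy, the D3(BJ) dispersion term lowers the barrier, counted from the reactant at its lowest located minimum, by 6.0 kcal/mol.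

Now I go through the basis sets. Next comes a 23.2 kcal/mol barrier at B3LYP-D3(BJ)/6-31G(d)//B3LYP-D3(BJ)/def2-SVP in the gas phase, in electronic energy, above the reactant at its lowest located minimum. The step itself comes to a -9.8 kcal/mol reaction energy at B3LYP-D3(BJ)/6-31G(d)//B3LYP-D3(BJ)/def2-SVP in the gas phase, in electronic energy, between the reactant and the product, each at its lowest located minimum. Set against B3LYP-D3(BJ)/def2-SVP, B3LYP-D3(BJ)/6-31G(d)//B3LYP-D3(BJ)/def2-SVP lowers the barrier, counted from the reactant at its lowest located minimum, by 1.6 kcal/mol; both barriers are in electronic energy in the gas phase.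

One more basis set. I write down a 23.4 kcal/mol barrier at B3LYP-D3(BJ)/def2-TZVP//B3LYP-D3(BJ)/def2-SVP in the gas phase, in electronic energy, above the reactant at its lowest located minimum. With it goes a -8.7 kcal/mol reaction energy at B3LYP-D3(BJ)/def2-TZVP//B3LYP-D3(BJ)/def2-SVP in the gas phase, in electronic energy, between the reactant and the product, each at its lowest located minimum. Set against B3LYP-D3(BJ)/def2-SVP, B3LYP-D3(BJ)/def2-TZVP//B3LYP-D3(BJ)/def2-SVP lowers the barrier, counted from the reactant at its lowest located minimum, by 1.4 kcal/mol; both barriers are in electronic energy in the gas phase.

Two further levels remain, each with a functional of its own. I take a 30.5 kcal/mol barrier at M06-2X/6-311+G(d,p)//B3LYP-D3(BJ)/def2-SVP in the gas phase, in electronic energy, above the reactant at its lowest located minimum. Its partner is a -11.0 kcal/mol reaction energy at M06-2X/6-311+G(d,p)//B3LYP-D3(BJ)/def2-SVP in the gas phase, in electronic energy, between the reactant and the product, each at its lowest located minimum. Set against B3LYP-D3(BJ)/def2-SVP, M06-2X/6-311+G(d,p)//B3LYP-D3(BJ)/def2-SVP raises the barrier, counted from the reactant at its lowest located minimum, by 5.7 kcal/mol; both barriers are in electronic energy in the gas phase.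

Now the last one. The calculation ends on a 30.9 kcal/mol barrier at ωB97X-D/def2-TZVP//B3LYP-D3(BJ)/def2-SVP in the gas phase, in electronic energy, above the reactant at its lowest located minimum. The step comes with a -11.3 kcal/mol reaction energy at ωB97X-D/def2-TZVP//B3LYP-D3(BJ)/def2-SVP in the gas phase, in electronic energy, between the reactant and the product, each at its lowest located minimum. Set against B3LYP-D3(BJ)/def2-SVP, ωB97X-D/def2-TZVP//B3LYP-D3(BJ)/def2-SVP raises the barrier, counted from the reactant at its lowest located minimum, by 6.1 kcal/mol; both barriers are in electronic energy in the gas phase.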